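`FC(F)[C:7]#[N+:1][S-:2].CC[C:8](C=O)=[CH2:3]>>CC[C@@:8]1(C=O)[S:2][N:1]=[C:7](C(F)F)[CH2:3]1`

`N#CC[C:7]#[N+:1][S-:2].CC[C:8](C=O)=[CH2:3]>>CC[C@:8]1(C=O)[S:2][N:1]=[C:7](CC#N)[CH2:3]1`

The two reactions shown share their class: either one, taken from left to right as drawn, is a 1,3-dipolar cycloaddition of a nitrile sulfide to an alkene.

The single change between the two structures is the group on C7: a difluoromethyl group in the difluoromethyl member, a cyanomethyl group in the cyanomethyl member. On the left-hand side of each reaction stand two molecules. One is the nitrile sulfide, a chain of C7, N1 and S2 with C7 triply bonded to N1, a formal positive charge on N1 and a formal negative charge on S2. The other is the alkene, whose methylene end C3 is doubly bonded to C8, and C8 carries a formyl group and an ethyl group. The right-hand side of each reaction is one molecule, a five-membered ring of S2, N1, C7, C3 and C8, with no formal charges. Two bonds form: C7-C3 and S2-C8. C3-C8 drops to a single bond, and C7-N1, triple on the left-hand side, is double on the right-hand side. The changed group is bonded directly to C7 on both sides, so it sits on an atom whose bonds change: the end of the chain on the left-hand side, the ring carbon between N1 and C3 on the right-hand side. In the cyanomethyl member, the cyano group is attached to the methylene carbon bonded to C7; in the difluoromethyl member, the two fluorine atoms are attached to the carbon bonded to C7.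

Gas phase and electronic energy are common to the four reaction energies; both reaction energies are defined alike: the difference between the separate, relaxed molecules of the two sides, with the left-hand side subtracted; at neither level is a structure relaxed again: reactants and products stand as optimised at B3LYP-D3(BJ)/def2-SVP; a difference of 1.0 kcal/mol or less is too close to call; above that, the lower reaction energy is the more negative or less positive one.

The difluoromethyl member's reaction energy at B3LYP-D3(BJ)/def2-SVP amounts to -50.4 kcal/mol, the cyanomethyl member's to -49.2 kcal/mol, so that the difluoromethyl member lies 1.2 kcal/mol lower.

At B3LYP-D3(BJ)/def2-TZVP the reaction energy of the difluoromethyl member is -45.9 kcal/mol and that of the cyanomethyl member -46.2 kcal/mol; with a difference of 0.3 kcal/mol no lower member is named.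

The difference, the cyanomethyl member's reaction energy less the difluoromethyl member's, is itself a reaction energy: that of a formal exchange, the cyanomethyl member's reaction run forwards and the difluoromethyl member's run backwards.

As the level changes, the difluoromethyl member's reaction energy shifts by +4.5 kcal/mol, the cyanomethyl member's by +3.0 kcal/mol; that takes the difference from +1.2 kcal/mol to -0.3 kcal/mol: a change of 1.5 kcal/mol.

Within the class (1,131 counted pairs from 621 reactions), one reaction energy shifts by 3.6 kcal/mol and a pair's difference by 0.5 kcal/mol (median sizes); in eight pairs out of ten the difference changes by 1.1 kcal/mol at most; ranking is possible at B3LYP-D3(BJ)/def2-SVP for 879 pairs: at B3LYP-D3(BJ)/def2-TZVP the ranking comes out the same in 820, opposite in none, too close to call in 59; this pair was itself counted.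

For one more pair from the class, take the difference as it stands at B3LYP-D3(BJ)/def2-SVP and use that value at B3LYP-D3(BJ)/def2-TZVP: eight pairs out of ten stay within 1.1 kcal/mol; in 820 of the 879 ranked pairs the lower member stays the same; for a single reaction energy the median shift is 3.6 kcal/mol, two times the difference's 0.5 kcal/mol or more; agreement between the two settings is counted; the accuracy of either level is a separate matter.

Carried over unchanged, this pair's difference would be off by 1.5 kcal/mol, outside the 1.1 kcal/mol allowed; the difluoromethyl member lies lower at B3LYP-D3(BJ)/def2-SVP, while at B3LYP-D3(BJ)/def2-TZVP no lower member can be named.

How often such an estimate holds was counted on some computed cases of the class; for further cases it may hold less often.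

With the geometries unchanged, a better level, ωB97M-V/def2-TZVP, gives reaction energies of -57.7 kcal/mol for the difluoromethyl member and -57.4 kcal/mol for the cyanomethyl member.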